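What does this fluorinated cation do in this step, and what barrier goes with it?

Take the reaction as drawn, `C[C:8](C(=[OH+])/[CH:9]=[CH:3]/F)=[CH2:5]>>C[C+:8]1C(O)=[CH:9][C@H:3](F)[CH2:5]1`. The step drawn here, read from left to right, is a Nazarov cyclisation.

Begin with the groups on the left-hand side. The reactant is an open chain of five carbons with one methyl branch. The middle carbon of that chain carries a protonated carbonyl oxygen, and the formal positive charge is drawn on that oxygen. A carbon-carbon double bond lies on each side of this middle carbon. On one side stands C8, which bears the methyl group and is double-bonded to C5, a methylene end. On the other side stands C9, which bears one hydrogen and is double-bonded to C3. C3 carries one hydrogen and the fluorine atom. The outer ends of the chain are therefore C5 and C3, and in the reactant no bond joins them.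

Now read across to the right-hand side. C5-C3 forms, and this new bond closes the chain. C5-C8 drops to a single bond. C9-C3 also drops to a single bond, in the same step. The methyl group on C8 and the fluorine on C3 each stay on their carbon.

The product holds a five-membered ring made of C3, C5, C8, C9 and the carbon bearing oxygen. C8 now carries the formal positive charge beside its methyl group. The oxygen is a neutral hydroxyl group on a carbon-oxygen bond drawn single, and that carbon has a new double bond to C9. C3 is a stereocentre with fluorine and hydrogen, and C5 is a ring methylene.

Both barriers count from the reactant at its lowest located minimum, at B3LYP-D3(BJ)/def2-SVP in the gas phase, with geometries and harmonic frequencies of that level; in this class one molecule passes through the saddle point. The energy that vibrations keep at absolute zero, the zero-point energy, differs between starting point and saddle point: that difference is added. In electronic energy 17.7 kcal/mol, with zero-point energy 16.9 kcal/mol: this reaction's correction comes to -0.8 kcal/mol. 133 reactions counted for the class: a median correction of -0.8 kcal/mol, four in five between -1.0 kcal/mol and -0.5 kcal/mol. Taking 0.8 kcal/mol off the electronic barrier of each of these reactions gave the one with zero-point energy to within 0.3 kcal/mol in at least four cases in five: the margin to keep. 17.7 kcal/mol less 0.8 kcal/mol leaves 16.9 kcal/mol; computed: 16.9 kcal/mol; the gap, 0.0 kcal/mol, lies inside the margin.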